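A: Start with what the forecaster could see: the drawn structures, the bonds that change, the level, the medium and the question. It could see no number from the calculation, neither an energy nor a length.

B: Then show me what it had in front of it.

A: This is the step: `COC[C:1](C1CCCC1)=[O+:7][BH3-:9]>>COC[C@@H:1](C1CCCC1)[O:7][BH2:9]`.

B: Read the left side for me.

A: O7 carries a formal positive charge and is double-bonded to C1. B9 carries a formal negative charge and is bound to O7, to H9 and to two further hydrogens. C1 also bears a cyclopentyl ring and a methoxymethyl group. On the right, C1 carries the former H9, and O7 links C1 to a neutral boron with two hydrogens.

A: As drawn, from left to right, this step is a hydride shift from boron to carbon in the Lewis adduct of a borane and a carbonyl compound.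

B: Which bonds must change?

A: H9-C1 forms, B9-H9 breaks, and C1-O7 drops to a single bond.

B: How did the forecaster reason toward a barrier?

A: The forecaster reasoned that oxygen bound to boron would make C1 a good hydride acceptor. It expected the boron-hydrogen bond to be a willing hydride donor. The forecaster thought the hydrogen would have to bridge boron and carbon in a tight cyclic arrangement, and that this geometry would set the barrier.

B: And the look of the transition state?

A: The forecaster expected the boron-hydrogen bond to be noticeably stretched there and the new carbon-hydrogen bond to be still long. It argued that a strongly exothermic step should place the transition state somewhat before the midpoint, but that the cyclic constraint should keep it from being truly early. It concluded that the transition state would be central.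

B: Now the calculation. What does the finished bond to hydrogen look like?

A: The computed product has H9-C1 at 1.11 Å at the product end of the path.

B: And at the saddle point?

A: The optimised structure has H9-C1 at 2.08 Å at the transition state. The forecast of 1.45 Å for H9-C1 was 0.63 Å too short.

B: What about the bond that breaks?

A: The computed path starts with B9-H9 at 1.23 Å at the reactant end of the path and comes to B9-H9 at 1.24 Å at the transition state. The forecast of 1.35 Å for B9-H9 was 0.11 Å too long.

B: How high is the saddle point?

A: For the energies, unless something else is named, barriers are counted from the minimum at the reactant end of the path and given in electronic energy, in the gas phase, at ωB97M-V/def2-TZVP//B3LYP-D3(BJ)/def2-SVP. Turning to the barrier itself, one set of structures, the saddle point and the minima on both sides as optimised at B3LYP-D3(BJ)/def2-SVP, gives a barrier in electronic energy above the minimum at the reactant end of the path in the gas phase of 17.2 kcal/mol at B3LYP-D3(BJ)/def2-SVP, 16.2 kcal/mol at B3LYP-D3(BJ)/def2-TZVP, 15.2 kcal/mol at M06-2X/6-311+G(d,p), 15.6 kcal/mol at ωB97X-D/6-311+G(d,p) and 15.6 kcal/mol at ωB97M-V/def2-TZVP. The blind forecast of 22.0 kcal/mol for the barrier in electronic energy above the minimum at the reactant end of the path at ωB97M-V/def2-TZVP//B3LYP-D3(BJ)/def2-SVP in the gas phase was 6.4 kcal/mol too high.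

B: Where does the path end?

A: Between its two ends the calculation places a reaction energy of -33.3 kcal/mol at ωB97M-V/def2-TZVP//B3LYP-D3(BJ)/def2-SVP in the gas phase, in electronic energy, between the minima at the two ends of the path.

B: What does a surrounding medium do to the barrier?

A: For the first of two media, going from the gas phase to the SMD (solvation model based on density) continuum model of toluene at B3LYP-D3(BJ)/def2-SVP, in electronic energy, raises the barrier, counted from the reactant at its lowest located minimum, by 1.8 kcal/mol. For the second, going from the gas phase to the SMD (solvation model based on density) continuum model of acetonitrile at B3LYP-D3(BJ)/def2-SVP, in electronic energy, raises the barrier, counted from the reactant at its lowest located minimum, by 3.5 kcal/mol.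

B: Now the bonding at the saddle point. Which bonds do you look at?

A: For the bonding, by bond order is meant the Wiberg bond order in the IAO basis, by charge the IAO charge, at B3LYP-D3(BJ)/def2-SVP. The saddle point carries a bond order of 0.06 for H9-C1 at the transition state and a bond order of 0.88 for B9-H9. Beside these stand a bond order of 1.45 for C1-O7 and a bond order of 0.56 for B9-O7.

B: And the charges on the carbon and the boron?

A: The calculation starts with 0.39 e on C1 at the reactant end of the path and comes to 0.43 e on C1 at the transition state. Boron starts with -0.27 e on B9 at the reactant end of the path and comes to -0.21 e on B9 at the transition state.

B: How far along are the two bonds that form and break?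

A: Counted by bond order, H9-C1 stands at 4% of its change in bond order, and B9-H9 stands at 9% of its change in bond order. On average the two forming and breaking bonds stand at 7% of their change in bond order. The blind forecast that the transition state would be central does not hold: the saddle point is early.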